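`c1cc(ccc1C(N[C@@H:5]([C@@H:4]1[CH2:8][CH2:6][C@H:3]([CH2:1][CH2:2]1)[c:7]1nc(OC)ccn1)CC)=O)Cl`

On both sides of this step every bond stays as drawn: C4 keeps the branched carbon C5, with its ethyl group and chlorobenzoyl amide, and C3 keeps the methoxypyrimidine through C7. The molecule is `c1cc(ccc1C(N[C@@H:5]([C@@H:4]1[CH2:8][CH2:6][C@H:3]([CH2:1][CH2:2]1)[c:7]1nc(OC)ccn1)CC)=O)Cl`. The ring carbons C4-C2-C1-C3-C6-C8 carry the motion, and the ethyl group, the amide, the chlorophenyl ring and the pyrimidine lie outside the moving part. The step is a cyclohexane ring moving out of its chair. In the chair, C5 on C4 is equatorial and C7 on C3 is equatorial. Both energies and geometries were produced by a neural network potential named OrbMol v2.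

The forecaster began from the ordinary cost for a cyclohexane, whose ring must pass through a half-chair-like geometry with several torsions near eclipsing, and took the parent ring's barrier and twist-boat energy as the baseline. The two substituents sat at opposite ring positions, which suggested that the twist could place both in roomy pseudo-equatorial sites without making either truly axial, leaving the end form little extra to pay. The heteroaryl group at C3 seemed undemanding, able to rotate away from contacts, whereas the branched C5 at C4 looked bulkier and likely to add a little crowding against the hydrogens on C2 and C8 in the transition region. The amide and the chlorophenyl ring appeared too remote to do anything but ride along. The amide hydrogen could not reach the pyrimidine nitrogens across the ring, which left no new hydrogen bond to stabilise the end form. The forecaster therefore committed to a barrier slightly above the parent value and an end form near the parent energy, perhaps slightly higher.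

The calculation then followed the ring from its starting form to the next minimum. A chair stands at the start and a boat-like form at the end. The total pucker of the ring moves from 0.58 Å through 0.59 Å at the saddle to 0.72 Å. Gas-phase electronic energy is meant, counted from the first minimum. The path out of the chair climbs over a 10.4 kcal/mol barrier. The path began from a single starting conformer. For the barrier the forecast stood at 10.9 kcal/mol, 0.5 kcal/mol too high. The potential approximates ωB97M-V with def2-TZVPD. Counted from the start, the final form is 6.6 kcal/mol higher. The boat-like form sits behind a return barrier of 3.8 kcal/mol. For the end minus the start the guess came to 5.8 kcal/mol, 0.8 kcal/mol too low. The inverted chair lies beyond this step and was not computed.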